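In `C[S@+:4]([CH2-:3])[CH2:7][CH2:8]c1ccccn1>>C[S:4][CH3:3].c1ccc([CH:8]=[CH2:7])nc1` one bond has to be made and two have to be broken: H8-C3 forms, H8-C8 breaks and C7-S4 breaks. C8-C7 rises to a double bond in the same step.

Look at what the drawing offers. C3 carries the negative charge and is bonded to S4, which carries the positive charge. S4 also holds a methyl group and C7. C7 is bonded to C8, and C8 bears H8 and a pyridine ring, joined through the ring carbon next to nitrogen. Walk from C3 through S4, C7 and C8 to H8 and you have counted five atoms. Once H8 has moved to C3, S4 holds two methyl groups and is the neutral sulfide `CSC`, while C7 and C8 leave as the alkene `C=Cc1ccccn1`.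

The step drawn here, read from left to right, is an alpha',beta elimination of a free sulfonium ylide over five centres, the ylide carbon taking the beta hydrogen, giving an alkene and a sulfide.

Three things are open for anyone planning around this step. How high is the climb from the ylide to the saddle point? How much does that figure move when the energy method changes and the structures stay the same? And where does the step end, in energy?

One saddle point can carry several correct numbers. For this step, barriers are counted from the minimum at the reactant end of the path; unless something else is named they are given in electronic energy, in the gas phase, at ωB97M-V/def2-TZVP//B3LYP-D3(BJ)/def2-SVP. To reach the saddle point, the ylide faces a barrier in electronic energy above the minimum at the reactant end of the path at ωB97M-V/def2-TZVP//B3LYP-D3(BJ)/def2-SVP in the gas phase that comes to 10.3 kcal/mol.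

Now leave the atoms where they are and change only the method used for the energy. Keeping the structures of the saddle point and of the minima on both sides as B3LYP-D3(BJ)/def2-SVP gave them, the barrier in electronic energy above the minimum at the reactant end of the path in the gas phase is 4.0 kcal/mol at B3LYP-D3(BJ)/def2-SVP, 3.8 kcal/mol at PBE0-D3(BJ)/def2-SVP, 7.3 kcal/mol at ωB97X-D/6-311+G(d,p), 9.6 kcal/mol at ωB97X-D/def2-TZVP and 10.3 kcal/mol at ωB97M-V/def2-TZVP.

Each of these can be read against the method that supplied the structures, one comparison at a time. In the first, going from B3LYP-D3(BJ)/def2-SVP to PBE0-D3(BJ)/def2-SVP//B3LYP-D3(BJ)/def2-SVP, in electronic energy in the gas phase, moves the barrier, counted from the minimum at the reactant end of the path, by 0.2 kcal/mol, which counts as about the same. In the second, going from B3LYP-D3(BJ)/def2-SVP to ωB97X-D/6-311+G(d,p)//B3LYP-D3(BJ)/def2-SVP, in electronic energy in the gas phase, raises the barrier, counted from the minimum at the reactant end of the path, by 3.3 kcal/mol. The third runs the same way: going from B3LYP-D3(BJ)/def2-SVP to ωB97X-D/def2-TZVP//B3LYP-D3(BJ)/def2-SVP, in electronic energy in the gas phase, raises the barrier, counted from the minimum at the reactant end of the path, by 5.6 kcal/mol.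

That leaves the end of the path, where the sulfide and the alkene stand apart from the ylide.

The step has a reaction energy of -38.9 kcal/mol in electronic energy between the minima at the two ends of the path at B3LYP-D3(BJ)/def2-SVP in the gas phase.

The step shows a reaction energy of -34.2 kcal/mol in electronic energy between the minima at the two ends of the path at ωB97M-V/def2-TZVP//B3LYP-D3(BJ)/def2-SVP in the gas phase.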